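`CC(C)(O)C(O)/[NH+:3]=[C-:4]/C.[CH4:7]`

C4 carries a methyl group and is joined to N3 by a double bond, N3 carries one hydrogen and a carbon with a hydroxyl group, and the second molecule is plain methane: `CC(C)(O)C(O)/[NH+:3]=[C-:4]/C.[CH4:7]>>CC(C)(O)C(O)[NH:3][CH:4](C)[CH3:7]`. A class here gathers steps in which the same bonds change; in this step a carbon-carbon bond forms, a carbon-hydrogen bond forms, a carbon-hydrogen bond breaks and a carbon-nitrogen double bond becomes a single bond; its fellow members are steps that start from two molecules, from a public data set, recomputed here. For the class it counts which bonds change and which of them share an atom, nothing else in the molecules; no member has more than 10 non-hydrogen atoms.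

C4 has two neighbours in the drawing, the methyl group and N3, and it bears a formal negative charge. N3 bears the matching formal positive charge. The carbon on N3 holds a hydrogen as well as its hydroxyl group, and the carbon beyond it holds a second hydroxyl group and two methyl groups. Methane brings four carbon-hydrogen bonds, and the step uses one of them: C7 is the carbon and H7 is the hydrogen that reacts.

Two molecules enter this step and one leaves it. Two bonds form and one breaks. The C7-H7 bond breaks. C4 takes up both fragments of it: the C4-H7 bond forms and the C4-C7 bond forms, in the same step. The C4-N3 bond drops to a single bond. At the saddle point C4, H7 and C7 form a three-membered ring, and N3 lies outside it. In the product, C4 bears the former H7 and C7 as new neighbours and stands as the central carbon of an isopropyl group on N3, and the two formal charges are gone.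

One level throughout, B3LYP-D3(BJ)/def2-SVP, geometries and harmonic frequencies included; 298.15 K, ideal gases at 1 atm each; in this class two molecules meet at the saddle point; each barrier is taken from the separated molecules. Zero-point energy, thermal enthalpy and entropy all change on the way up; the first two changes, and minus the temperature times the third, make the electronic barrier a free energy of activation. +8.5 kcal/mol: that is the correction of this step, whose barrier is 32.7 kcal/mol in electronic energy and 41.2 kcal/mol in free energy. The entropy term alone comes to +9.1 kcal/mol: at the saddle point two molecules move as one unit, and free motion has turned into vibration. Over 38 counted steps of the class: a median correction of +9.3 kcal/mol, +7.8 kcal/mol to +10.6 kcal/mol for four in five; this step's correction lies inside that range. The rule to carry over: electronic barrier plus 9.3 kcal/mol gives the barrier in free energy, within 1.5 kcal/mol for at least four in five counted steps. Tried on this step: 32.7 kcal/mol and 9.3 kcal/mol add up to 42.0 kcal/mol; the calculation gives 41.2 kcal/mol: 0.8 kcal/mol off, inside the margin.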